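Student: When someone quotes "the barrier" for this cycloaddition, which number do they mean?

Tutor: Begin with the drawn structures, `C=C[N:2]=[N+:5]=[N-:7].COC[CH:1]=[CH2:3]>>C=C[N:2]1[N:5]=[N:7][C@H:1](COC)[CH2:3]1`. In `C=C[N:2]=[N+:5]=[N-:7]` the nitrogen N2 carries a vinyl group and is followed by N5 and the terminal N7. In `COC[CH:1]=[CH2:3]` the carbon C1 carries a methoxymethyl group, while C3 is a plain methylene end. N2-C3 forms and N7-C1 forms, so a ring of five atoms closes. C3-C1 and N2-N5 each drop to a single bond. The product is `C=CN1C[C@@H](COC)N=N1`.

What would one expect from that alone? The forecaster reasoned that neither substituent does much to help the addition. It thought that the vinyl group would change the azide only slightly, and that the methoxymethyl group would leave the alkene essentially unactivated. The barrier should then be the ordinary one for an azide meeting a simple alkene. For the reaction energy, the forecaster reasoned that two pi bonds would be exchanged for two sigma bonds. It expected a moderate release of energy, held back somewhat by the new ring.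

Now an energy is needed, and with it a convention: what follows is electronic energy at ωB97M-V/def2-TZVP on geometries from B3LYP-D3(BJ)/def2-SVP in the gas phase wherever nothing else is named, with each barrier counted from the separated molecules. The calculation gives a 20.0 kcal/mol barrier in electronic energy above the separated molecules at ωB97M-V/def2-TZVP//B3LYP-D3(BJ)/def2-SVP in the gas phase. On the barrier, the blind forecast of 21.0 kcal/mol for the barrier in electronic energy above the separated molecules at ωB97M-V/def2-TZVP//B3LYP-D3(BJ)/def2-SVP in the gas phase came out 1.0 kcal/mol too high, which counts as a hit. On the reaction energy, the blind forecast of -27.0 kcal/mol for the reaction energy in electronic energy between the separate, relaxed molecules of the two sides at ωB97M-V/def2-TZVP//B3LYP-D3(BJ)/def2-SVP in the gas phase came out 8.2 kcal/mol too high.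

That is one meaning of the word. The same saddle point carries other numbers once the kind of energy changes. As the next kind, going from electronic energy to electronic energy with zero-point energy raises the barrier by 1.3 kcal/mol. One kind further, going from electronic energy to enthalpy moves the barrier by 0.7 kcal/mol, which counts as about the same. Then comes the free energy, for which the calculation gives a 33.3 kcal/mol barrier in free energy (harmonic, 1 atm) above the separated molecules at ωB97M-V/def2-TZVP//B3LYP-D3(BJ)/def2-SVP in the gas phase.

Soft vibrations can be handled in another way. In the treatment after Grimme, the entropy of each vibration lies between that of a harmonic oscillator and that of a free rotor, closer to the rotor the softer the vibration is, while zero-point energy and enthalpy stay harmonic. With it the calculation gives a 34.2 kcal/mol barrier in free energy (low modes after Grimme, 1 atm) above the separated molecules at ωB97M-V/def2-TZVP//B3LYP-D3(BJ)/def2-SVP in the gas phase. The standard state is the remaining choice, and there the calculation gives a 32.3 kcal/mol barrier in free energy (low modes after Grimme, 1 M) above the separated molecules at ωB97M-V/def2-TZVP//B3LYP-D3(BJ)/def2-SVP in the gas phase.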